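Look at the reactant `O=[CH:4][CH:1]1C=C[C:7]1=[O:6]` and see what sits around the reacting atoms. C1 is a carbon of a four-membered ring, and it carries the formyl group whose carbon is C4. Next to C1 in the ring stands C7, the ketone carbon, with O6 on it. The other two ring carbons share a double bond. Now look at the product `O=[CH:4][O:6][C:7]1=CC=[CH:1]1`. The formyl carbon C4 is there attached to O6, so the group has moved from carbon to oxygen. In bonds: C1-C4 breaks and C4-O6 forms. As drawn, the bonds from C1 and C7 to their unlabelled ring neighbours rise to double bonds, while C7-O6 and the ring's old double bond drop to single bonds. The four atoms C1, C4, O6 and C7 make up the ring of the transition state.

What would you say about this step from the drawings alone? A forecaster who saw only the structures reasoned that the product ring with its two conjugated double bonds should be strongly destabilised. It expected the transition state to come late for that reason. The forecaster thought that the formyl carbon could accept the oxygen while letting go of C1, and it expected a path in a single stage. The forecaster pictured C1 going flat through loss of its bond to C4, and it expected C1-C4 to change before C4-O6. The forecaster argued that the small ring framework and the costly product should both push the barrier up.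

Now walk along the computed path. Two conventions come in at this point. For the energies, the level is B3LYP-D3(BJ)/def2-SVP in the gas phase and the energies are given in electronic energy, unless something else is named; a barrier is counted from the minimum at the reactant end of the path. For the bonds, by bond order is meant the Wiberg bond order in the IAO basis.

Where do the formyl carbon and its two partners stand in the opening part of the stretch? In the calculation, at 26% of the stretch of the path in which the bonds change the electronic energy at B3LYP-D3(BJ)/def2-SVP in the gas phase is 52.8 kcal/mol above the minimum at the reactant end of the path, with C4-O6 at 2.23 Å (bond order 0.08), C1-C4 at 1.93 Å (0.71).

Keep your eye on the same two distances and move on, past the top. Where is the top? The calculation answers that the transition state comes at 64% of the stretch of the path in which the bonds change. On its position, the blind forecast that the transition state would be late holds: judged by how far the bond changes have come, the transition state is late.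

What does the formyl carbon look like a little beyond the top? There, at 74% of the stretch of the path in which the bonds change the electronic energy at B3LYP-D3(BJ)/def2-SVP in the gas phase is 75.6 kcal/mol above the minimum at the reactant end of the path, with C4-O6 at 1.54 Å (bond order 0.70), C1-C4 at 2.44 Å (0.15).

Is there a resting place anywhere on the way? The blind forecast that the path would run in one stage holds: the path runs in one stage.

Which of the two bonds goes before the other? For each bond you can look at its midpoint. For the breaking bond, C1-C4 is half changed at 48% of the stretch of the path in which the bonds change. For the new bond, C4-O6 is half changed at 62% of that stretch. As for the sequence, the blind forecast that C1-C4 would change before C4-O6 along the path has the numbers leaning in its favour: they put C1-C4 ahead, though not by enough on every measure for a firm call.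

How high is the top? The path itself has a barrier of 77.4 kcal/mol in electronic energy above the minimum at the reactant end of the path at B3LYP-D3(BJ)/def2-SVP in the gas phase. Single-point energies on the same geometries yield a barrier of 78.8 kcal/mol in electronic energy above the minimum at the reactant end of the path at ωB97M-V/def2-TZVP//B3LYP-D3(BJ)/def2-SVP in the gas phase. Concerning the height, the blind forecast of 45.0 kcal/mol for the barrier in electronic energy above the minimum at the reactant end of the path at B3LYP-D3(BJ)/def2-SVP in the gas phase lies 32.4 kcal/mol under the calculated value.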